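The drawing comes first: `COc1cc(C(C)C)c(Oc2cnc(N)nc2N)cc1[C:2]#[CH:6].COc1ccc([N:9]=[N+:4]=[N-:1])cc1>>COc1ccc(-[n:9]2[cH:6][c:2](-c3cc(Oc4cnc(N)nc4N)c(C(C)C)cc3OC)[n:1][n:4]2)cc1`.

This is a cycloaddition of an azide to a terminal alkyne that gives the 1,4-triazole.

What can be read from this before any calculation? In the substrate, C2 and C6 are the two alkyne carbons. C6 bears a hydrogen, and C2 bears an aryl ring with a methoxy group on the neighbouring ring carbon. In the anisyl azide, N9 is bonded to the ring, N4 stands in the middle and N1 is the terminal nitrogen. On the right of the drawing, C6-N9 and C2-N1 form. The product holds a five-membered triazole ring.

Two things remain unknown: how high the barrier is, and how long the two forming bonds are at the saddle point. The forecaster had the drawings, the bonds that change, the method and the questions, and no number. The forecaster reasoned that the main cost would be bending the azide and the alkyne out of linearity. It judged neither partner to be strongly activated. The forecaster expected a barrier typical of unactivated azide and alkyne pairs. It then reasoned that dispersion attraction between two large partners in the gas phase should pull that value down.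

On the two bonds, the forecaster expected C6-N9 to be the shorter at the saddle point. It reasoned that the bond at C6 should run ahead because that carbon has only a hydrogen. It also expected the aryl ring to stabilise the developing character at C2. The ortho methoxy group should keep N1 further away, the forecaster argued.

Those are expectations, so what does the calculation say?

OrbMol v2 (a neural network potential) produced energies and coordinates. The potential was trained to match ωB97M-V with def2-TZVPD. Geometries and energies both carry a correction from a small network taught on similar steps at the potential's target DFT level.

Gas-phase electronic energy is meant, counted from the separated molecules.

How high is the climb? The calculation arrives at a barrier that comes to 20.0 kcal/mol. The blind guess of 17.0 kcal/mol for the barrier lies 3.0 kcal/mol under the calculated value. The path was traced from a single starting conformer.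

And how do the two sides of the drawing compare? This step carries a -74.6 kcal/mol reaction energy between the isolated, relaxed molecules of both sides.

Next come the bonds themselves. Charges and Wiberg bond orders come from GFN2-xTB.

What has happened to the bonding at the transition state? The forming bonds show a bond order of 0.24 for C6-N9 in the transition state and a bond order of 0.24 for C2-N1. The alkyne carbons show a bond order of 2.53 for C6-C2. The azide nitrogens show a bond order of 1.44 for N9-N4 and a bond order of 2.09 for N4-N1.

A distance needs a reference, so what does the product offer? It has C6-N9 at 1.35 Å in the path's last minimum and C2-N1 at 1.37 Å in the path's last minimum.

What, then, are the distances at the saddle point? The optimised structure shows C6-N9 at 2.12 Å in the transition structure. The forecast of 2.10 Å for C6-N9 is 0.02 Å shorter than the calculated value.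

And the other forming bond? The same structure has C2-N1 at 2.21 Å at the saddle. The forecast of 2.26 Å for C2-N1 is 0.05 Å longer than the calculated value.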